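Which bonds change in this step, what stands at its reacting atoms, and what barrier does the calculation find for it?

As drawn in `COC(=O)c1ccc([C@H:9]2[CH:3]=[CH:1][O:7]2)cc1>>COC(=O)c1ccc(/[CH:9]=[CH:3]/[CH:1]=[O:7])cc1`, C9 carries one hydrogen and a benzene ring, and that benzene ring bears a methyl ester group at the position opposite C9. As drawn, from left to right, this step is a four-electron ring opening of a 2H-oxete.

The reactant `COC(=O)c1ccc([C@H:9]2[CH:3]=[CH:1][O:7]2)cc1` has one four-membered ring, made of three carbons and one oxygen. Its atoms run C9, C3, C1, O7 and back to C9. C9 is the one saturated carbon of that ring and a stereocentre as drawn. C3 and C1 each carry one hydrogen and are joined by the ring's double bond. O7 links C1 to C9 and carries nothing else. The benzene ring is the one substituent on the four-membered ring besides the hydrogens. The methyl ester group stands outside the reacting atoms, its atoms carry no labels, and it is drawn the same on both sides of the arrow.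

One bond breaks: O7-C9 is lost, and the four-membered ring goes with it. Three further bonds change order as drawn. O7-C1 rises to a double bond. C3-C9 rises to a double bond. C1-C3 drops to a single bond. The product `COC(=O)c1ccc(/[CH:9]=[CH:3]/[CH:1]=[O:7])cc1` is an open chain on the benzene ring: C1 now bears a hydrogen and the doubly bonded O7 as an aldehyde group, and C9 bears a hydrogen and the benzene ring on the new double bond, drawn trans to C1. C9 is a stereocentre in the reactant alone.

On geometries from B3LYP-D3(BJ)/def2-SVP throughout: electronic energies in the gas phase, with barriers from the reactant at its lowest located minimum. This step's barrier reads 24.1 kcal/mol at M06-2X/def2-TZVP and 21.6 kcal/mol at ωB97M-V/def2-TZVP, a move by -2.5 kcal/mol. The class's own record, 206 steps computed alike: a median move of -2.7 kcal/mol, eight of ten from -3.1 kcal/mol to -2.3 kcal/mol: this step lies inside that span. What to allow for on a next step of this class computed alike: 0.4 kcal/mol around the barrier at M06-2X/def2-TZVP with the class's median added, as in eight of ten or more of these steps. This step's own sum, 21.4 kcal/mol, misses its barrier at ωB97M-V/def2-TZVP by 0.2 kcal/mol: within the allowance.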